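`CC[S@+:4]([CH2:6][CH3:1])[CH-:9]c1c(F)c(F)c(F)c(F)c1F`

The bonds to account for are H1-C9, H1-C1 and C6-S4, all in this drawing: `CC[S@+:4]([CH2:6][CH3:1])[CH-:9]c1c(F)c(F)c(F)c(F)c1F>>[CH2:1]=[CH2:6].CC[S:4][CH2:9]c1c(F)c(F)c(F)c(F)c1F`. The step drawn here, read from left to right, is an alpha',beta elimination of a free sulfonium ylide over five centres, the ylide carbon taking the beta hydrogen, giving an alkene and a sulfide. On the left stands one molecule, `CC[S+:4]([CH-:9]c1c(F)c(F)c(F)c(F)c1F)[CH2:6][CH3:1]`, neutral as a whole, with a formal plus on S4 and a formal minus on C9. The ring on C9 is pentafluorophenyl. Of the two ethyl groups on S4, one reacts: C6 is its methylene carbon and C1 its methyl carbon, and H1 is one of the hydrogens on C1. The five centres are C9, S4, C6, C1 and H1. H1-C9 forms, which makes C9 a methylene carbon with no formal charge. H1-C1 breaks, leaving C1 a methylene end. C6-S4 breaks, leaving S4 a sulfide sulfur with no formal charge and C6 a methylene end as well. C1-C6 rises to a double bond. H1 is bound to C1 on the left and to C9 on the right. The hydrogen count on C9 is one on the left and two on the right; on C1 it is three on the left and two on the right. On the right stand two molecules, both neutral as drawn. One is ethene, `[CH2:1]=[CH2:6]`, built from C1 and C6. The other is the sulfide `CC[S:4][CH2:9]c1c(F)c(F)c(F)c(F)c1F`, ethyl pentafluorobenzyl sulfide, and it holds S4, C9 and H1. Geometries, harmonic frequencies and energies are all computed at B3LYP-D3(BJ)/def2-SVP in the gas phase; throughout this class one molecule becomes two; each reaction energy is the difference between the separate, relaxed molecules of the two sides: what the product side has, less what the reactant side has; each species counts as an ideal gas at 1 atm, 298.15 K. In electronic energy the reaction energy is -18.5 kcal/mol, in free energy -30.2 kcal/mol: this step's correction comes to -11.7 kcal/mol. -10.4 kcal/mol is the entropy term by itself: splitting one molecule into two trades vibration for translation and rotation; the remaining -1.3 kcal/mol of the correction comes from zero-point energy and thermal enthalpy. Across all classes, over 8,144 computed steps in which one molecule becomes two (none larger than 24 non-hydrogen atoms), the corrections have their median at -15.1 kcal/mol; -17.1 kcal/mol to -13.3 kcal/mol holds four in five; where no class is known, take 15.1 kcal/mol off the electronic reaction energy and keep a margin of 2.0 kcal/mol. The margin is too narrow for some kinds of splitting, though, which take off about 18 kcal/mol. In this class by itself 50 steps are counted: a median correction of -12.9 kcal/mol, with four in five from -13.6 kcal/mol to -11.8 kcal/mol; the step told here stands over that range. The finer rule puts the reaction energy in free energy of a further step of the class at its electronic reaction energy less 12.9 kcal/mol, margin 1.1 kcal/mol, as far as that range reaches from the median; a margin here is on the correction alone, not on the reaction energy's own accuracy. Here the rule by the count of molecules yields -33.6 kcal/mol and the calculation -30.2 kcal/mol: a gap of 3.4 kcal/mol, outside that rule's margin of 2.0 kcal/mol. The class's rule yields -18.5 kcal/mol less 12.9 kcal/mol, that is -31.4 kcal/mol, and leaves 1.2 kcal/mol to the computed -30.2 kcal/mol: outside the class's margin of 1.1 kcal/mol; the nearer estimate is the class's.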